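`C=[CH:5][CH2:2][C:7](=[O:8])[N:9](C)O`

Three bonds have to be made or broken, N9-C5, C2-C5 and N9-C7, in this reaction: `C=[CH:5][CH2:2][C:7](=[O:8])[N:9](C)O>>[O:8]=[C:7]=[CH2:2].C=[CH:5][N:9](C)O`. In this step, as in every member of its class, a carbon-nitrogen bond forms, a carbon-carbon bond breaks, a carbon-nitrogen bond breaks and a carbon-carbon single bond becomes a double bond; the members are steps that start from one molecule, all from two public data sets and recomputed here. In the steps of one class the same bonds change and the same ones share an atom; the members have at most 10 non-hydrogen atoms.

What do you have in front of you? The reactant `C=[CH:5][CH2:2][C:7](=[O:8])[N:9](C)O` is one open chain, an amide. Its carbonyl carbon C7 carries O8 through a double bond and is joined to N9 on one side and to the methylene carbon C2 on the other. What does N9 carry besides C7? A methyl group and a hydroxyl group, and no hydrogen of its own. C2 bears two hydrogens and links C7 to C5. C5 bears one hydrogen and is the inner carbon of a vinyl group, with a terminal carbon-carbon double bond.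

Now, what changes? N9-C5 forms as a new bond. C2-C5 breaks, and N9-C7 breaks in the same step. C2-C7 rises to a double bond. What do you get? One molecule gives two: ketene, `[CH2:2]=[C:7]=[O:8]`, whose C7 now bears two double bonds, and `C=[CH:5][N:9](C)O`, whose nitrogen N9 now bears the vinyl group. And at the saddle point? There C2, C5, C7 and N9 form a ring of four atoms, and O8 lies outside it.

Barriers from the minimum at the reactant end of the path, in electronic energy, in the gas phase, on geometries optimised at B3LYP-D3(BJ)/def2-SVP. From B3LYP-D3(BJ)/def2-SVP to ωB97M-V/def2-TZVP this step's barrier goes from 85.1 kcal/mol to 85.7 kcal/mol: by +0.6 kcal/mol. Over 419 steps of the class, computed alike, that change has a median of +3.8 kcal/mol; its middle eight tenths run from +0.7 kcal/mol to +7.7 kcal/mol: this step lies under the lower end of that span. The class moves by +3.8 kcal/mol in the median, by less than its allowance; on a single step the median may help or not; what carries over to a next step computed alike is the barrier at B3LYP-D3(BJ)/def2-SVP plus the class's median, with an allowance of 3.9 kcal/mol, as an estimate of the barrier at ωB97M-V/def2-TZVP: in the class itself that held for eight of ten or more of the steps. Taken as it is, this step's barrier at B3LYP-D3(BJ)/def2-SVP misses the one at ωB97M-V/def2-TZVP by 0.6 kcal/mol; with the median added it reads 88.9 kcal/mol and misses by 3.2 kcal/mol: within the allowance; here the barrier at B3LYP-D3(BJ)/def2-SVP taken as it is lies nearer than the sum; the allowance is the longer of the span's two sides from the median, so a step beyond the end nearer the median can still lie within the allowance. This step is one of the 419 steps counted.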